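`C[C@H](c1c(F)c(F)c(F)c(F)c1F)[CH:8]=[O+:5][BH3-:9]`

How far along its path does the saddle point of the step below lie, and where does that place stand among the steps of its class?

The bond to be made is H9-C8 and the bond to be broken is B9-H9, in the reaction `C[C@H](c1c(F)c(F)c(F)c(F)c1F)[CH:8]=[O+:5][BH3-:9]>>C[C@H](c1c(F)c(F)c(F)c(F)c1F)[CH2:8][O:5][BH2:9]`. As drawn, from left to right, this step is a hydride shift from boron to carbon in the Lewis adduct of a borane and a carbonyl compound.

The reactant, `[BH3-:9][O+:5]=[CH:8][C@H](C)c1c(F)c(F)c(F)c(F)c1F`, is an adduct in which boron B9 carries three hydrogens, H9 among them, and is joined to O5, while O5 is doubly bonded to C8. Its formal charges stand on two atoms: negative on B9 and positive on O5. C8 carries one hydrogen of its own besides the hydrogen-free link to O5, so the carbonyl compound of the adduct is an aldehyde. The remaining neighbour of C8 is a carbon that holds a methyl group, a hydrogen and a pentafluorophenyl group. That neighbour is a stereocentre, and its configuration is drawn alike on both sides of the arrow. The benzene ring of the pentafluorophenyl group has fluorine on each of its five free positions, and it is attached one atom away from C8. B9 bears hydrogens and O5 and nothing else.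

The product, `[BH2:9][O:5][CH2:8][C@H](C)c1c(F)c(F)c(F)c(F)c1F`, carries no formal charge on any atom. H9 is bonded to B9 in the reactant and to C8 in the product. C8 is thus a methylene carbon in the product, with two hydrogens, and B9 retains two hydrogens and O5. Counted by neighbours, C8 goes from three to four and B9 from four to three, while O5 has two on both sides. The C8-O5 bond drops to a single bond. B9-O5 is drawn as a single bond in both structures. H9 therefore passes between two atoms that are each bonded to O5 throughout. The bonds to the methyl group and to the pentafluorophenyl group stay as drawn.

How high is the climb to the saddle point, and how far have H9-C8 and B9-H9 come there?

At B3LYP-D3(BJ)/def2-SVP in the gas phase: electronic energies, counted from the minimum at the reactant end of the path; a bond's progress is the share made of its change in Wiberg bond order between the path's two ends. The barrier comes to 14.8 kcal/mol, the reaction energy to -40.7 kcal/mol. At the saddle point H9-C8 measures 2.07 Å (bond order 0.07) and B9-H9 measures 1.24 Å (bond order 0.87). The 85 steps of its class, computed alike, have a median of 10% for how far the two forming and breaking bonds have come at the saddle point, and eight of ten lie between 4% and 14%; here it is 9% on the mean: this step lies inside that span. Cut in two at their median reaction energy, -37.5 kcal/mol, these steps part so: the more downhill half has its saddle points at a median of 12%, the other half at 10%: 2 points apart, the more downhill half the further along, but step by step the tie is weak (a correlation of -0.16 between reaction energy and progress; short of -0.50): in this class the two halves do not part clearly; this step is of the more downhill half. Its class beside two others computed alike, in the order of their median reaction energies; each gives that median and the median of how far the bonds have come at the saddle points: this step's own class, 85 steps: -37.5 kcal/mol, 10%; 68 steps of the kind a [2+2] cycloaddition of two ketenes to a cyclobutane-1,3-dione: -27.8 kcal/mol, 39%; 51 steps of the kind a ring opening of an aziridine to an azomethine ylide: -1.2 kcal/mol, 58%. In this step's class the bonds have come within 6 points of the class's median in eight of ten or more of the steps: so much to allow for on a next step of the class. At the more reliable ωB97M-V/def2-TZVP the median reaction energy for the ring opening of an aziridine to an azomethine ylide would be about +7 kcal/mol in place of -1.2 kcal/mol, so over half of the steps counted for it are uphill, not downhill.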